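On seeing `CC(C)[C:4]#[N+:2][O-:5].CCO[C:3]#[CH:1]>>CCO[c:3]1[o:5][n:2][c:4](C(C)C)[cH:1]1` the forecaster reasoned that the oxygen of the ethoxy group would push electron density onto the terminal carbon C1. As drawn, from left to right, this step is a 1,3-dipolar cycloaddition of a nitrile oxide to an alkyne. Partner A is `CC(C)[C:4]#[N+:2][O-:5]`, which bears N2, C4 and O5, and partner B is `[CH:1]#[C:3]OCC`, which bears C1 and C3. The drawn product holds a five-membered ring of C3, O5, N2, C4 and C1, with the ethoxy group on C3 and the isopropyl group on C4. Two new bonds form, C4-C1 and O5-C3.

The forecaster reasoned that C1 would be the nucleophilic end of the triple bond and that C3 would be its electron-poor end. It argued that the dipole would be polarized the opposite way, with C4 as its electrophilic terminus. The forecaster expected C1 to donate into C4 as the dominant interaction. It judged that O5-C3 would join two comparatively electron-rich atoms (a mistake, since C3 is the electron-poor end of the alkyne) and would close only as the ring followed through. At the transition state C4-C1 should therefore be noticeably shorter than O5-C3.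

The forecaster reasoned that the ethoxy group should raise the donor orbital of the alkyne and ease the climb relative to an unactivated alkyne. It assumed that most of the free-energy cost would be the entropy lost in bringing two molecules together. The forecaster inferred a free-energy barrier from these two thoughts. The forecaster reasoned that the step should release much free energy, since an aromatic heterocycle would form from two triple bonds. It concluded that the transition state should come early, and it pictured both new bonds still long at that point. It expected the triple bonds to be only slightly bent and lengthened there.

The calculation now takes over from the structures. Here the level is ωB97M-V/def2-TZVP//B3LYP-D3(BJ)/def2-SVP in the gas phase, energies are told in free energy (low modes after Grimme, 1 M) and a barrier is measured from the separated molecules, save where something else is named. The optimised saddle point has a C4-C1 distance of 2.15 Å at the transition state. The forecast of 2.15 Å for C4-C1 came out exactly right, which counts as a hit. The contact between oxygen and carbon comes next, at an O5-C3 distance of 2.73 Å. The forecast of 2.45 Å for O5-C3 came out 0.28 Å too short. Where the path ends and the ring stands complete, the structure has a C4-C1 distance of 1.43 Å at the product end of the path and an O5-C3 distance of 1.34 Å.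

Bond orders are the next measure of the same saddle point. By bond order is meant the Wiberg bond order in the IAO basis, by charge the IAO charge, at B3LYP-D3(BJ)/def2-SVP. The two forming contacts carry a C4-C1 bond order of 0.28 at the transition state and an O5-C3 bond order of 0.13. Within the two partners the same structure carries an N2-O5 bond order of 1.37, a C4-N2 bond order of 2.14 and a C1-C3 bond order of 2.46. Along the path C4-C1 changes before O5-C3, and along the path the bonds change in one stage. As for the distance covered, C4-C1 has covered 23% of the way to its product bond order at the transition state, and O5-C3 has covered 11% of the way to its product bond order. On average the two forming bonds stand at 17% of their change in bond order. On the position of the saddle point along the path, the blind forecast that the transition state would be early holds: the transition state is early.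

Electrons have moved by then as well: partner B has given up 0.07 e of charge at the transition state, and partner A has taken up 0.07 e of charge at the transition state. Among the frontier orbitals of the separate partners, the gap from the HOMO of partner B to the LUMO of partner A at B3LYP-D3(BJ)/def2-SVP, 7.1 eV, is smaller than the gap from the HOMO of partner A to the LUMO of partner B at B3LYP-D3(BJ)/def2-SVP, 8.1 eV.

The energy of the saddle point can be split into what each partner pays and what the pair recovers. The electronic distortion energy of partner B at B3LYP-D3(BJ)/def2-SVP in the gas phase, 6.3 kcal/mol, is smaller than that of partner A, 14.6 kcal/mol. Against that cost the pair has an electronic interaction energy of -13.9 kcal/mol between the two distorted partners at the transition state at B3LYP-D3(BJ)/def2-SVP in the gas phase. The 14.6 kcal/mol of electronic energy to distort partner A, the 6.3 kcal/mol of electronic energy to distort partner B and the electronic interaction energy of -13.9 kcal/mol between them add up to the barrier of 7.0 kcal/mol in electronic energy above the separated molecules at B3LYP-D3(BJ)/def2-SVP in the gas phase. The whole step, from start to finish, comes with a -77.2 kcal/mol reaction energy at ωB97M-V/def2-TZVP//B3LYP-D3(BJ)/def2-SVP in the gas phase, in free energy (low modes after Grimme, 1 M), between the separate, relaxed molecules of the two sides. For the climb itself the calculation arrives at a barrier of 24.2 kcal/mol at ωB97M-V/def2-TZVP//B3LYP-D3(BJ)/def2-SVP in the gas phase, in free energy (low modes after Grimme, 1 M), above the separated molecules. The blind forecast of 21.0 kcal/mol for the barrier in free energy (low modes after Grimme, 1 M) above the separated molecules at ωB97M-V/def2-TZVP//B3LYP-D3(BJ)/def2-SVP in the gas phase came out 3.2 kcal/mol too low.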